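How do the two hydrogens get from the ring onto the alkyne here, and what does that cost?

The bonds to make and break can be read off `C[C:4]1=[CH:3][CH2:11][CH2:10][CH:5]=[C:7]1C=O.Cl[C:8]#[CH:13]>>C[c:4]1[cH:3][cH:11][cH:10][cH:5][c:7]1C=O.Cl[CH:8]=[CH2:13]`: H11-C11 and C10-H10 break, H11-C13 and H10-C8 form. As drawn, from left to right, this step is a transfer of two hydrogens from a cyclohexadiene to an alkyne, drawn as one step. Partner A is `C[C:4]1=[CH:3][CH2:11][CH2:10][CH:5]=[C:7]1C=O`, which bears H10, C11, C3, C4, C5, C7, C10 and H11, and partner B is `[CH:13]#[C:8]Cl`, which bears C8 and C13.

Now look at the neighbours of the reacting atoms. In the six-membered ring of partner A, C11 and C10 are bonded to each other, and each carries one of the departing hydrogens. C3 and C5 flank them, and each of these stands in a ring double bond, C3 to C4 and C5 to C7. The methyl group sits on C4 and the aldehyde group on C7, so neither group sits on a carbon that gains or loses a hydrogen. In partner B, chlorine sits on C8 and a hydrogen on C13, and the triple bond C13-C8 drops to a double bond.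

Now the open questions. Do the hydrogens travel in one event or in separate ones? How far has each bond come at the saddle point? Which partner gives electrons?

The calculation finds a single imaginary frequency of 1079i cm-1, and the path runs in one stage. The optimised saddle point has H11-C13 at 1.58 Å and H10-C8 at 1.50 Å and H11-C11 at 1.23 Å and C10-H10 at 1.24 Å at the transition state. For the breaking bonds, compare H11-C11 measuring 1.10 Å at the reactant end of the path and C10-H10 measuring 1.11 Å. For the forming bonds, compare H11-C13 measuring 1.09 Å at the product end of the path and H10-C8 measuring 1.09 Å.

How does that look in terms of bonding? Charges are IAO charges and bond orders are Wiberg bond orders in the IAO basis, at B3LYP-D3(BJ)/def2-SVP. On average the four forming and breaking bonds stand at 31% of their change in bond order at the transition state, and the transition state is early. Along the path H10-C8 and H11-C13 change together, and along the path C10-H10 and H11-C11 change together. The step carries a synchronicity of 0.97 at the transition state.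

As for the electrons, partner A has given up 0.13 e of charge at the transition state, and partner B has taken up 0.13 e of charge at the transition state.

Now for energies: what follows is electronic energy at ωB97M-V/def2-TZVP on geometries from B3LYP-D3(BJ)/def2-SVP in the gas phase, with each barrier counted from the separated molecules, wherever nothing else is named. What does it cost to bend each partner into shape? The electronic distortion energy of partner A at B3LYP-D3(BJ)/def2-SVP in the gas phase, 22.4 kcal/mol, is larger than that of partner B, 14.9 kcal/mol. The two partners, once bent, meet with an electronic interaction energy of -13.6 kcal/mol between the two distorted partners at the transition state at B3LYP-D3(BJ)/def2-SVP in the gas phase.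

How high is the climb? The calculation gives a barrier of 34.6 kcal/mol at ωB97M-V/def2-TZVP//B3LYP-D3(BJ)/def2-SVP in the gas phase, in electronic energy, above the separated molecules.

And where does the step end? It closes with a -56.1 kcal/mol reaction energy at ωB97M-V/def2-TZVP//B3LYP-D3(BJ)/def2-SVP in the gas phase, in electronic energy, between the separate, relaxed molecules of the two sides.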